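The question: how high is the barrier of `C[C:5](=[O:3])[CH:6]=[C:1]=[O:10].Brc1ccc([C:8]#[CH:7])cc1>>C[c:5]1[o:3][c:8](-c2ccc(Br)cc2)[cH:7][c:1](=[O:10])[cH:6]1`, and on which kind of energy and which starting point does that figure rest?

In `C[C:5](=[O:3])[CH:6]=[C:1]=[O:10]` the ketene carbon C1 carries the oxygen O10 and is joined through C6 to C5, which bears a methyl group and the ketone oxygen O3. In `[CH:7]#[C:8]c1ccc(Br)cc1` the terminal carbon C7 carries one hydrogen, and C8 carries the bromophenyl ring. The new bonds are O3-C8 and C1-C7, and C1 keeps O10 as the carbonyl group of `Cc1cc(=O)cc(-c2ccc(Br)cc2)o1`. That product has a six-membered ring with one ring oxygen. As drawn, from left to right, this step is a [4+2] cycloaddition of an alpha-oxoketene with an alkyne to a 4H-pyran-4-one.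

The forecaster reasoned that the ketene carbon C1 should be strongly electrophilic. It reasoned that the terminal carbon C7 should be the nucleophilic end of the alkyne. The forecaster thought that an alkyne would be a poorer partner than an alkene because its bonding would be stiffer. It reasoned that this would push the barrier up somewhat. The forecaster expected the reaction energy to be negative. It reasoned that the ketene would be a high-energy cumulene. It argued that the conjugated product ring would add stabilisation.

Now for the energies: what follows is electronic energy at ωB97M-V/def2-TZVP on geometries from B3LYP-D3(BJ)/def2-SVP in the gas phase wherever nothing else is named, with each barrier counted from the separated molecules. For this saddle point the calculation finds a barrier in electronic energy above the separated molecules at ωB97M-V/def2-TZVP//B3LYP-D3(BJ)/def2-SVP in the gas phase that comes to 19.9 kcal/mol. The blind forecast of 22.0 kcal/mol for the barrier in electronic energy above the separated molecules at ωB97M-V/def2-TZVP//B3LYP-D3(BJ)/def2-SVP in the gas phase was 2.1 kcal/mol too high.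

The same saddle point can be quoted in other kinds of energy, taken here one after another. The first of them is a barrier in electronic energy with zero-point energy above the separated molecules at ωB97M-V/def2-TZVP//B3LYP-D3(BJ)/def2-SVP in the gas phase that comes to 20.6 kcal/mol. The enthalpy of activation is the difference in enthalpy between the transition state and the starting point, and it takes in the zero-point energy and the thermal energy of the molecules. The computed value is a barrier in enthalpy above the separated molecules at ωB97M-V/def2-TZVP//B3LYP-D3(BJ)/def2-SVP in the gas phase that comes to 20.4 kcal/mol. Free energy enters with a barrier in free energy (harmonic, 1 atm) above the separated molecules at ωB97M-V/def2-TZVP//B3LYP-D3(BJ)/def2-SVP in the gas phase that comes to 32.2 kcal/mol. The treatment of the low modes comes next, with a barrier in free energy (low modes after Grimme, 1 atm) above the separated molecules at ωB97M-V/def2-TZVP//B3LYP-D3(BJ)/def2-SVP in the gas phase that comes to 33.8 kcal/mol. The standard state comes last, with a barrier in free energy (low modes after Grimme, 1 M) above the separated molecules at ωB97M-V/def2-TZVP//B3LYP-D3(BJ)/def2-SVP in the gas phase that comes to 31.9 kcal/mol.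

There remains the starting point of the count. The second zero gives a barrier in electronic energy above the complex of the two partners at ωB97M-V/def2-TZVP//B3LYP-D3(BJ)/def2-SVP in the gas phase that comes to 24.2 kcal/mol. In free energy this zero carries a barrier in free energy (low modes after Grimme, 1 M) above the complex of the two partners at ωB97M-V/def2-TZVP//B3LYP-D3(BJ)/def2-SVP in the gas phase that comes to 25.5 kcal/mol. Counted from the complex of the two partners the barrier in electronic energy at B3LYP-D3(BJ)/def2-SVP in the gas phase is 6.6 kcal/mol higher than counted from the separated molecules. One caution: in a basis of this size each partner borrows the other's basis functions once the two are close, which lowers the complex and the transition state by a few kcal/mol against the separated molecules (basis-set superposition).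

Where does the step lead? The path ends with a reaction energy in electronic energy between the minima at the two ends of the path at ωB97M-V/def2-TZVP//B3LYP-D3(BJ)/def2-SVP in the gas phase that comes to -53.1 kcal/mol. The geometry calculation has a reaction energy in electronic energy between the minima at the two ends of the path at B3LYP-D3(BJ)/def2-SVP in the gas phase that comes to -57.3 kcal/mol. The other count has a reaction energy in electronic energy between the separate, relaxed molecules of the two sides at ωB97M-V/def2-TZVP//B3LYP-D3(BJ)/def2-SVP in the gas phase that comes to -57.3 kcal/mol. The blind forecast of -50.0 kcal/mol for the reaction energy in electronic energy between the separate, relaxed molecules of the two sides at ωB97M-V/def2-TZVP//B3LYP-D3(BJ)/def2-SVP in the gas phase was 7.3 kcal/mol too high.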